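`C[C:1]#[N+:8][CH2-:9].C[C:2](CC#N)=[CH2:6]`

On seeing the structures, the forecaster thought of the two ends of the ylide before anything else: C9 with its negative charge, and C1 on the far side of N8. What has to be known next is how those ends meet the alkene, and that starts from the drawing. The step as drawn is `C[C:1]#[N+:8][CH2-:9].C[C:2](CC#N)=[CH2:6]>>C[C:1]1=[N:8][CH2:9][CH2:6][C@@:2]1(C)CC#N`. As drawn, from left to right, this step is a 1,3-dipolar cycloaddition of a nitrile ylide to an alkene. Partner A is `[CH2-:9][N+:8]#[C:1]C`, which bears C1, N8 and C9, and partner B is `[CH2:6]=[C:2](C)CC#N`, which bears C2 and C6. Two new bonds must form, C1-C2 and C9-C6. The drawn product has a five-membered ring. C2 carries a methyl group and a cyanomethyl group, and C6 is a methylene end.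

What should the saddle point look like, and how high should it stand? Since C2 would become a quaternary centre, the forecaster expected the bond to it to stay long at the saddle point, with C9-C6 further on. The forecaster reasoned that two pi bonds become two sigma bonds and that a ring closes, which should release a great deal of energy. It expected a transition state resembling the reactants, with both forming bonds well beyond their final lengths. The forecaster reasoned that the ylide should donate into the empty pi orbital of the alkene, and that neither group on C2 should activate the double bond strongly. The forecaster argued that bringing two molecules together should add an entropic penalty to the free energy.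

Now the calculation. Is there one saddle point between the two sides, or does the path pause on the way? The path has a single stage, and the saddle point has a single imaginary frequency of 344i cm-1. What are the two distances there? The optimised structure has a C1-C2 distance of 2.43 Å at the transition state. The forecast of 2.55 Å for C1-C2 was 0.12 Å too long, which counts as a hit. The ring's other new bond appears as a C9-C6 distance of 2.46 Å. The forecast of 2.25 Å for C9-C6 was 0.21 Å too short. How far do these sit from the finished bonds? The product has a C1-C2 distance of 1.54 Å at the product end of the path and a C9-C6 distance of 1.55 Å.

Distance is one measure; bonding is another. The bond orders are of Wiberg's kind, in the IAO basis and the charges are IAO charges, at B3LYP-D3(BJ)/def2-SVP. At the saddle point the calculation finds C1-C2 with a bond order of 0.22 at the transition state and C9-C6 with a bond order of 0.25. Inside the partners stand C2-C6 with a bond order of 1.66 and C9-N8 with a bond order of 1.45. Do the two new bonds share the work evenly? Here the computed structure gives a synchronicity of 0.95 at the transition state, and at the transition state, C9-C6 and C1-C2 are about equally far along. Which bond carries the motion across the saddle? C1-C2 makes up 34% of the stretching of the two forming bonds in the imaginary mode, and C9-C6 makes up 66% of the stretching of the two forming bonds in the imaginary mode. How far along is the step as a whole? The two forming bonds have made 24% of their change in bond order on average at the transition state. The blind forecast that the transition state would be early holds: the saddle point is early.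

Only now comes the question of cost. Unless something else is named, barriers are counted from the separated molecules and given in free energy (harmonic, 1 M), in the gas phase, at ωB97M-V/def2-TZVP//B3LYP-D3(BJ)/def2-SVP. What does it take to bend the two partners into their saddle-point forms? The electronic distortion energy of partner B at B3LYP-D3(BJ)/def2-SVP in the gas phase, 6.7 kcal/mol, is smaller than that of partner A, 11.0 kcal/mol. Their meeting brings an electronic interaction energy of -15.1 kcal/mol between the two distorted partners at the transition state at B3LYP-D3(BJ)/def2-SVP in the gas phase. The electronic climb then comes out as a 2.5 kcal/mol barrier in electronic energy above the separated molecules at B3LYP-D3(BJ)/def2-SVP in the gas phase. Does a surrounding medium change that figure? At B3LYP-D3(BJ)/def2-SVP, in electronic energy, the SMD (solvation model based on density) continuum model of toluene in place of the gas phase raises the barrier, counted from the separated molecules, by 2.1 kcal/mol, and at B3LYP-D3(BJ)/def2-SVP, in electronic energy, the SMD (solvation model based on density) continuum model of acetonitrile in place of the gas phase raises the barrier, counted from the separated molecules, by 2.9 kcal/mol. What does the whole step release? Between the two sides lies a reaction energy of -59.2 kcal/mol in free energy (harmonic, 1 M) between the separate, relaxed molecules of the two sides at ωB97M-V/def2-TZVP//B3LYP-D3(BJ)/def2-SVP in the gas phase. What remains is the barrier in free energy, checked across several methods. Keeping the structures of the saddle point and of the minima on both sides as B3LYP-D3(BJ)/def2-SVP gave them, the barrier in free energy (harmonic, 1 M) above the separated molecules in the gas phase is 13.9 kcal/mol at B3LYP-D3(BJ)/def2-SVP, 16.0 kcal/mol at B3LYP-D3(BJ)/def2-TZVP, 13.0 kcal/mol at PBE0-D3(BJ)/def2-SVP, 14.5 kcal/mol at PBE0-D3(BJ)/def2-TZVP and 16.9 kcal/mol at ωB97M-V/def2-TZVP. The blind forecast of 22.0 kcal/mol for the barrier in free energy (harmonic, 1 M) above the separated molecules at ωB97M-V/def2-TZVP//B3LYP-D3(BJ)/def2-SVP in the gas phase was 5.1 kcal/mol too high.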